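`C[C@@H:6](Oc1ccccc1)[C:1](=O)[N:4]=[N+:7]=[N-:2]>>C[C@@H:6](Oc1ccccc1)[N:4]=[C:1]=O.[N:7]#[N:2]`

`COC[C@H:6](C)[C:1](=O)[N:4]=[N+:7]=[N-:2]>>COC[C@H:6](C)[N:4]=[C:1]=O.[N:7]#[N:2]`

The pair shown is made of two reactions of a single class: from left to right as drawn, a Curtius rearrangement each time.

What stays the same in the phenoxy member and the methoxymethyl member is the reacting core. On the left-hand side of each stands a single molecule, an acyl azide: the carbonyl carbon C1 is bonded to C6 and to N4, and N4, N7 and N2 form the azide chain. On the right-hand side of each stand two molecules: an isocyanate, in which N4 is bonded to C6 and to C1, and molecular nitrogen, made of N7 and N2. The right-hand side has one bond that the left-hand side has not: C6-N4 forms. Two bonds are gone: C6-C1 breaks and N4-N7 breaks. C1-N4, a single bond on the left-hand side, rises to a double bond, and N7-N2 rises to a triple bond. The one group that is changed stands directly on C6, an atom whose bonds change, on both sides of each reaction. In the phenoxy member it is a phenoxy group, bonded to C6 through its oxygen atom; in the methoxymethyl member it is a methoxymethyl group, bonded to C6 through its methylene carbon.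

The level B3LYP-D3(BJ)/def2-SVP and the gas phase are common to the four reaction energies; a difference of 1.0 kcal/mol or less is too close to call; above that, the lower reaction energy is the more negative or less positive one; the structures of reactants and products were optimised once, at B3LYP-D3(BJ)/def2-SVP, and their harmonic frequencies come from that level too; either member's reaction energy is a difference between the separate, relaxed molecules of the two sides: right-hand side less left-hand side; a molecule's zero-point-corrected energy takes in, beside the electronic energy, the energy that its harmonic vibrations keep at absolute zero.

In electronic energy the reaction energy of the phenoxy member is -48.7 kcal/mol and that of the methoxymethyl member -46.1 kcal/mol; the difference comes to 2.6 kcal/mol, and the lower value belongs to the phenoxy member.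

In the zero-point-corrected energy, -51.2 kcal/mol is computed as the reaction energy of the phenoxy member, -48.4 kcal/mol as that of the methoxymethyl member: a difference of 2.8 kcal/mol, and the phenoxy member lies lower.

The methoxymethyl member's reaction energy less the phenoxy member's equals the energy of an exchange on paper, in which the methoxymethyl member's reaction runs forwards and the phenoxy member's backwards.

The step from electronic energy to the zero-point-corrected energy changes the reaction energy of the phenoxy member by -2.5 kcal/mol and that of the methoxymethyl member by -2.3 kcal/mol: the difference goes from +2.6 kcal/mol to +2.8 kcal/mol, a change of 0.2 kcal/mol.

In this class, where 297 pairs of 203 reactions are counted, the median sizes are 2.6 kcal/mol for the shift of a reaction energy and 0.1 kcal/mol for the change of a difference; in eight pairs out of ten the change stays at 0.2 kcal/mol or less; ranking is possible in electronic energy for 148 pairs: in the zero-point-corrected energy the ranking comes out the same in 138, opposite in none, too close to call in 10; this pair was itself counted.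

For one more pair from the class, no correction is applied: the difference in electronic energy is taken over in the zero-point-corrected energy, and eight times out of ten that misses by 0.2 kcal/mol or less; the lower member stays the lower in 138 of 148 pairs that can be ranked; the 0.1 kcal/mol of a difference compares with 2.6 kcal/mol for a reaction energy on its own: at least double; whether the harmonic treatment is right in itself, these counts do not say.

The rule, applied to this pair, misses by 0.2 kcal/mol, within the 0.2 kcal/mol allowed; the ranking is the same both times: the phenoxy member lies lower in electronic energy and in the zero-point-corrected energy.

How often such an estimate holds was counted on some computed cases of the class; for further cases it may hold less often.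

On the same geometries the more reliable ωB97M-V/def2-TZVP gives electronic reaction energies of -58.0 kcal/mol for the phenoxy member and -55.1 kcal/mol for the methoxymethyl member.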